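Which bonds change in this reaction between labelled atoms, and how large is its barrier? On the left of `O=[c:7]1[o:1][c:2](-c2ccc(-c3ccccc3Cl)s2)[n:5][s:4]1>>O=[C:7]=[O:1].Clc1ccccc1-c1ccc([C:2]#[N+:5][S-:4])s1`, C2 carries a thiophene ring, joined through a carbon next to the thiophene sulfur, and C7 carries an exocyclic carbonyl oxygen. As drawn, from left to right, this step is a loss of carbon dioxide from a 1,3,4-oxathiazol-2-one to a nitrile sulfide.

The reacting ring of `O=[c:7]1[o:1][c:2](-c2ccc(-c3ccccc3Cl)s2)[n:5][s:4]1` has five atoms: C7, O1, C2, N5 and S4, with S4 bonded back to C7. C7 stands between O1 and S4. C2 stands between O1 and N5 and is drawn with a double bond to N5. N5 is bonded to C2 and S4 and carries no further group, and S4 carries none either. The thiophene bears, at its other carbon next to sulfur, a phenyl ring with a chlorine ortho to the link between the two rings. No bond of the thiophene or of the chlorophenyl ring changes, and the bond joining C2 to the thiophene stays as drawn. The nitrogen-sulfur bond of the reacting ring stays as well.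

Two bonds break: C2-O1 and S4-C7. Their loss opens the ring and cuts C7, O1 and the carbonyl oxygen off from the remaining atoms, and one molecule becomes two. C7-O1 rises to a double bond, and the small fragment is carbon dioxide, `O=[C:7]=[O:1]`, with C7 doubly bonded to both oxygens. In the other product, `[S-:4][N+:5]#[C:2]c1ccc(-c2ccccc2Cl)s1`, C2-N5 is drawn as a triple bond. C2 now bears N5 and the thiophene, N5 bears a formal positive charge, and S4 is a terminal sulfur with a formal negative charge, bonded to N5 alone.

In this class one molecule passes through the saddle point; level, geometries and harmonic frequencies: B3LYP-D3(BJ)/def2-SVP; an ideal gas, 298.15 K, 1 atm; barriers count from the reactant at its lowest located minimum. From electronic to Gibbs free energy a barrier adds three changes: zero-point energy, thermal enthalpy, and entropy times minus the temperature. The barrier goes from 34.0 kcal/mol in electronic energy to 30.5 kcal/mol in free energy: by -3.5 kcal/mol. The entropy term alone comes to -2.0 kcal/mol: a single molecule keeps its translation and nearly all its rotation on the way to the saddle point. 197 reactions of the class are counted: their median correction is -3.4 kcal/mol, and four of five run from -4.0 kcal/mol to -2.9 kcal/mol; here it lies inside that range. Taking 3.4 kcal/mol off the electronic barrier of each of these reactions gave the one in free energy to within 0.6 kcal/mol in at least four cases in five: the margin to keep. Here: 30.6 kcal/mol with the median correction, 30.5 kcal/mol by the calculation: 0.1 kcal/mol apart, inside the margin. With the geometries unchanged, a better level, ωB97M-V/def2-TZVP, gives this step an electronic barrier of 42.4 kcal/mol.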